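What do the drawn structures say before any energy is asked for? In `C[C:1](=O)[CH:7](C)[C:9](=O)[NH2:3]` the carbon C7 carries a methyl group and one hydrogen, and it stands between two carbonyl carbons. One of them, C1, belongs to an acetyl group and bears a methyl group of its own. The other, C9, is the carbon of a primary amide and holds the amino nitrogen N3. The products are `C[CH:7]=[C:9]=O` and `C[C:1](=O)[NH2:3]`.

Which bonds have to change to get from one side to the other? The amino group ends up on the acetyl carbon, so C1-N3 forms. The acetyl group leaves the central carbon, so C7-C1 breaks. The nitrogen leaves its old carbonyl carbon, so C9-N3 breaks. What remains of the middle of the molecule is the methyl-bearing C7 joined to C9, and C7-C9 rises to a double bond. At the saddle point the reacting atoms C1, C7, C9 and N3 form a ring of four atoms.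

What has to be fixed before a barrier can be quoted? A convention is needed, and here energies are given in electronic energy at B3LYP-D3(BJ)/def2-SVP in the gas phase, unless something else is named, and a barrier is counted from the minimum at the reactant end of the path. The saddle point and the minima on both sides were optimised at B3LYP-D3(BJ)/def2-SVP, and every other level enters as a single point on those structures.

How much does the barrier move when only the level is exchanged? Take the level with the same basis set as a start: in electronic energy in the gas phase, the change from B3LYP-D3(BJ)/def2-SVP to B3LYP/def2-SVP//B3LYP-D3(BJ)/def2-SVP raises the barrier, counted from the minimum at the reactant end of the path, by 1.5 kcal/mol. And the step to the remaining level? There, in electronic energy in the gas phase, the change from B3LYP-D3(BJ)/def2-SVP to ωB97M-V/def2-TZVP//B3LYP-D3(BJ)/def2-SVP raises the barrier, counted from the minimum at the reactant end of the path, by 3.4 kcal/mol.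

How high, then, is the climb itself at each of the three? The calculation finds that, keeping the structures of the saddle point and of the minima on both sides as B3LYP-D3(BJ)/def2-SVP gave them, the barrier in electronic energy above the minimum at the reactant end of the path in the gas phase is 60.5 kcal/mol at B3LYP-D3(BJ)/def2-SVP, 62.0 kcal/mol at B3LYP/def2-SVP and 63.8 kcal/mol at ωB97M-V/def2-TZVP.

What does the step cost between its two ends? At the geometry's own level the calculation gives a reaction energy in electronic energy between the minima at the two ends of the path at B3LYP-D3(BJ)/def2-SVP in the gas phase that comes to 25.6 kcal/mol. Next in the same order comes a reaction energy in electronic energy between the minima at the two ends of the path at B3LYP/def2-SVP//B3LYP-D3(BJ)/def2-SVP in the gas phase that comes to 24.6 kcal/mol. The third calculation gives a reaction energy in electronic energy between the minima at the two ends of the path at ωB97M-V/def2-TZVP//B3LYP-D3(BJ)/def2-SVP in the gas phase that comes to 25.3 kcal/mol.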